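`C1(CC[N:4](CC1)Cn1c(=O)oc(-c2nccnc2)n1)C.[CH3:6][Cl:7]`

Bonds to make and break here, N4-C6 and C6-Cl7, as drawn: `C1(CC[N:4](CC1)Cn1c(=O)oc(-c2nccnc2)n1)C.[CH3:6][Cl:7]>>C[C@H]1CC[N@@+:4](Cn2nc(-c3cnccn3)oc2=O)([CH3:6])CC1.[Cl-:7]`

The step is a substitution of halide by a tertiary amine.

The substrate has a saturated six-membered ring bearing a methyl group, and a methylene link from that ring's nitrogen to a five-membered ring, which carries a six-membered ring with two nitrogens. In the substrate N4 is that saturated ring's nitrogen, neutral and bonded to three carbons. In the product N4 has four carbons around it and a formal positive charge: N4-C6 is a new bond. C6-Cl7 is lost, and Cl7 stands alone as chloride.

Open for me: how high is the barrier for this step? And how many different numbers can honestly carry that name?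

For everything below, the zero is the separate molecules, in gas-phase electronic energy, where nothing else is named. Both energies and geometries are those of OrbMol v2, which is a neural network potential.

The saddle point of this step comes out with a 25.6 kcal/mol barrier above the separate molecules, in electronic energy. Same saddle point from here on; only the accounting changes. The path was traced from one starting conformer.

What happens when the kind of energy changes? Note to self on the low modes: Grimme's treatment gives each vibration an entropy between that of a harmonic oscillator and that of a free rotor, the softer the vibration the closer to the rotor, while zero-point energy and enthalpy stay harmonic. With that treatment in place, in free energy (low modes after Grimme, at 298 K and 1 atm), the barrier from the isolated molecules is 13.3 kcal/mol higher than in electronic energy. The step then carries a 38.9 kcal/mol barrier above the separate molecules, in free energy.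

Next question: from where is the barrier counted? Two partners offer two zeros, the molecules apart and the pair they form. From the complex of both partners the electronic barrier is 5.4 kcal/mol higher than from the isolated molecules. Written out, the step has a 31.0 kcal/mol barrier above the partners' complex, in electronic energy. The last entry for my notes is a 33.5 kcal/mol barrier above the partners' complex, in free energy. The potential was built to copy ωB97M-V/def2-TZVPD.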